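Which bonds change in the step `C[C@@H:8]1[CH:4]=[C:1](Cl)[O:2]1>>C/[CH:8]=[CH:4]/[C:1](Cl)=[O:2]`, and what barrier does it carry? A chlorine sits on C1 and a methyl group on C8, the two ring carbons bonded to O2, and C4, bearing one hydrogen, links them. The step drawn here, read from left to right, is a four-electron ring opening of a 2H-oxete.

The reactant, `C[C@@H:8]1[CH:4]=[C:1](Cl)[O:2]1`, holds one ring of four atoms: three carbons and one oxygen. O2 is joined by single bonds to C1 and C8, C8 by a single bond to C4, and C4 by a double bond to C1. C1 is therefore an alkene carbon that bears both the chlorine and the ring oxygen, and C4 is its alkene partner. C8 is the one saturated ring carbon: it bears the methyl group and a hydrogen, and as drawn it is a stereocentre.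

The step breaks one bond and makes no bond between atoms that were apart in the reactant: O2-C8 breaks, and the ring opens. O2-C1 rises to a double bond. C4-C8 rises to a double bond, and C1-C4 drops to a single bond. No bond to the chlorine, to the methyl group or to either hydrogen changes, so each substituent stays on its carbon. The product, `C/[CH:8]=[CH:4]/[C:1](Cl)=[O:2]`, is an open chain and an acid chloride: its new carbonyl group sits at C1 beside the chlorine, and its new alkene joins C4 and C8, with the methyl group on C8 trans to C1 as drawn. C8, now an alkene carbon, is no stereocentre.

Counted from the reactant at its lowest located minimum: electronic energies, gas phase, geometries from B3LYP-D3(BJ)/def2-SVP throughout. This step's barrier is 19.4 kcal/mol at B3LYP-D3(BJ)/def2-SVP and 22.3 kcal/mol at ωB97M-V/def2-TZVP: it moves by +2.9 kcal/mol. Its class, 206 steps computed alike, has a median of +3.3 kcal/mol for that change, with eight of ten from +2.5 kcal/mol to +4.7 kcal/mol: this step lies inside that span. For a next step of this class computed alike: add the class's median to the barrier at B3LYP-D3(BJ)/def2-SVP and allow for 1.4 kcal/mol: so near the sum came to the barrier at ωB97M-V/def2-TZVP in eight of ten or more of these steps. Held against this step: the sum, 22.7 kcal/mol, lies 0.4 kcal/mol from the barrier at ωB97M-V/def2-TZVP, 22.3 kcal/mol: inside the allowance.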